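In `N#Cc1cccc([CH2:8][OH:1])c1.CC(C)[CH:5]=[O:2]>>N#Cc1cccc([CH:8]=[O:1])c1.CC(C)[CH2:5][OH:2]`, the bonds to be made are H8-C5 and H1-O2, and the bonds to be broken are H8-C8 and O1-H1. The step drawn here, read from left to right, is an uncatalysed transfer of two hydrogens from an alcohol to a carbonyl group.

Which molecule gives up the two hydrogens? It is a benzyl alcohol, `N#Cc1cccc([CH2:8][OH:1])c1`: a six-membered benzene ring that carries a cyano group and a hydroxymethyl group, with one ring carbon between the two positions. The carbon of the hydroxymethyl group is C8. C8 bears O1, H8, a second hydrogen without a label, and the ring. O1 bears H1. H8 therefore stands on carbon and H1 on oxygen.

Which molecule takes them up? It is the aldehyde `CC(C)[CH:5]=[O:2]`. Its carbonyl carbon C5 is double-bonded to O2 and bears one hydrogen and an isopropyl group. The carbon next to C5 carries two methyl groups and one hydrogen. O2 has no other partner than C5.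

Where does each hydrogen go? H8 passes from carbon to carbon: H8-C8 breaks and H8-C5 forms. H1 passes from oxygen to oxygen: O1-H1 breaks and H1-O2 forms. The unnamed hydrogen on C8 and the hydrogen already on C5 stay where they are.

What becomes of the two carbon-oxygen bonds? C8-O1 rises to a double bond, and C5-O2 drops to a single bond. Both links persist through the step, and they count among neither the bonds made nor the bonds broken.

What stands at the end? The first product is `N#Cc1cccc([CH:8]=[O:1])c1`, an aldehyde in which C8 is double-bonded to O1 and bears the ring and its remaining hydrogen. The second is `CC(C)[CH2:5][OH:2]`, an alcohol in which C5 bears the former H8, its original hydrogen, O2 and the isopropyl group, while O2 bears the former H1. The cyano group, the ring and the methyl groups stand as drawn on both sides, and every species is neutral. Each side of the reaction holds one alcohol and one aldehyde, and the two functions have changed places between the two carbon skeletons.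

Counted from the complex of the two partners, the energies are electronic, at B3LYP-D3(BJ)/def2-SVP in the gas phase; how far a bond has come is measured by the share made of its change in Wiberg bond order from end to end of the path. 29.1 kcal/mol up to the saddle point, +1.5 kcal/mol from end to end of the path. The saddle point has H8-C5 at 1.35 Å (bond order 0.45), H1-O2 at 1.20 Å (bond order 0.43), H8-C8 at 1.35 Å (bond order 0.47) and O1-H1 at 1.18 Å (bond order 0.45). 48%: so far, on the mean, the four forming and breaking bonds have come at the saddle point; over 40 steps of the class, computed alike, the median is 51%, and the middle eight tenths run from 47% to 54%: this step lies at the lower edge of that span, within a point of its end. These steps split at their median reaction energy, +5.8 kcal/mol: the less uphill half has its saddle points at a median of 50%, the other half at 53%: in this class the bonds have come less far at the saddle points of the less uphill steps; this step is of the less uphill half. From class to class: of the 116 classes computed alike, the third whose median reaction energies are the most downhill (-107.7 kcal/mol to -31.9 kcal/mol) has its classes' saddle points at a median of 27%, the middle third 40%, the third at the uphill end (-6.0 kcal/mol to +37.8 kcal/mol) 51%; this step's class, at +5.8 kcal/mol, is of the last third; for related steps textbooks know this direction, the more downhill the earlier the saddle point, as the Hammond postulate. Within 4 points of the median of this step's class: there lie eight of ten or more of its steps, and so much a next step of the class has to allow for; less far the less uphill that next step is.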